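In `O=C[C:2]1=[CH:5][C:3](=O)[C:6](=[O:4])[O:8]1>>O=C[C:2]([CH:5]=[C:3]=O)=[O:8].[C-:6]#[O+:4]` the bonds to break are O8-C6 and C6-C3, and no new pair of atoms has to be joined. As drawn, from left to right, this step is a loss of carbon monoxide from a furan-2,3-dione to an alpha-oxoketene. The reactant `O=C[C:2]1=[CH:5][C:3](=O)[C:6](=[O:4])[O:8]1` is a five-membered ring of C2, C5, C3, C6 and O8, with C5-C2 drawn as a double bond. C2 carries a formyl group and is bonded to the ring oxygen O8. C5 carries one hydrogen, C3 a ketone oxygen, and C6 the carbonyl oxygen O4. On the product side, `O=[C:3]=[CH:5][C:2](=[O:8])C=O` is an open chain. O8-C2 rises to a double bond, which makes O8 a ketone oxygen on C2. C5-C2 drops to a single bond, and C3-C5 rises to a double bond, which makes C3 the central carbon of the ketene. The second product, `[C-:6]#[O+:4]`, is carbon monoxide, built from C6 and O4 alone: C6-O4 is drawn as a triple bond, with a formal negative charge on C6 and a formal positive charge on O4. Both levels are run on one set of geometries, from B3LYP-D3(BJ)/def2-SVP; the comparison is of electronic energies in the gas phase; reaction energies are differences between the separate, relaxed molecules of the two sides. The reaction energy of this step is 14.8 kcal/mol at B3LYP-D3(BJ)/def2-SVP, 7.8 kcal/mol at ωB97M-V/def2-TZVP: the reaction energy shifts by -7.0 kcal/mol. For this class (350 counted steps), shifts run from -8.7 kcal/mol to -6.3 kcal/mol in eight cases of ten, with a median of -8.0 kcal/mol; among those counted, this step lies inside that span. For a further step in this class, the reaction energy at ωB97M-V/def2-TZVP is estimated as the one at B3LYP-D3(BJ)/def2-SVP less 8.0 kcal/mol, allowing 1.7 kcal/mol, as far as that span reaches from the median; the margin is on the shift between the two levels alone, not on how accurate either level is. Applied to this step, the rule turns 14.8 kcal/mol into 6.8 kcal/mol (less 8.0 kcal/mol); at ωB97M-V/def2-TZVP the calculation gives 7.8 kcal/mol; the difference, 1.0 kcal/mol, is inside the margin.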